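Every bond survives this step, and start and end share one drawing, both for compound P, `[cH:10]1nc(c[c:7](C(F)([F:5])F)[c:1]1-[c:6]1[cH:9]ccc([c:8]1[Cl:3])Cl)N1CCCCCC1`, and for compound Q, `O=C(O)c1cc(c(nc1[S:14][c:16]1nc[cH:17][n:13]1-[c:15]1[cH:12]c(cc[c:11]1Cl)Cl)C)C#N`. Both energies and geometries were computed with the neural network potential OrbMol v2. Each moving bond ends on a dichlorophenyl ring, which turns against a heteroaromatic partner. Each shows the passage of two linked aromatic rings through a common plane. In compound P the partner is a pyridine ring attached through its carbon C1, and the axis C1-C6 links carbon to carbon. In compound Q the partner is an imidazole ring attached through its nitrogen, and the axis N13-C15 links nitrogen to carbon. The imidazole ring holds N13 between C16 and C17. The second chlorine sits on the carbon bonded to C8 in compound P and on the carbon bonded to C12 in compound Q. Away from the axis, the pyridine ring of compound P carries an azepane ring through the azepane nitrogen, whereas the sulfur of compound Q leads to a separate pyridine ring with methyl, nitrile and carboxylic acid groups. These molecules differ in more than the groups next to the axis. Each account follows one path, from the first minimum through the transition state to the second minimum, and compound P comes first. Next to the axis of compound P, C7 bears a trifluoromethyl group, C10 bears a hydrogen, C8 bears a chlorine and C9 bears a hydrogen. In the flat form of compound P C7 lines up with C9, and C10 with C8. In the first minimum the twist of one ring against the other of compound P is about 80°, at the transition state 2°, in the second minimum about 80°. The dihedral angle C7-C1-C6-C8 of compound P is 177° at the saddle. At the saddle point, where C7 of compound P meets C9, F5···H9 is down to 2.02 Å. Where C10 of compound P passes C8, the nearest approach is H10···Cl3 at 2.20 Å. At the transition state C1-C6 of compound P comes to 1.51 Å; it is 1.49 Å in the first minimum and 1.49 Å in the second minimum. The angle C1-C6-C9 of compound P moves from 120° through 119° at the saddle to 120°. Barriers count from the starting form, in gas-phase electronic energy. The ring pair crosses a barrier of 21.7 kcal/mol for compound P. One starting conformer of each molecule was followed. The end of compound P lies at 0.0 kcal/mol against the start, which counts as level. Each molecule has a single computed transition state here, and more may exist. The same passage then runs about the nitrogen-carbon axis of the imidazole. Of the four atoms beside the axis of compound Q, C17 bears a hydrogen, C16 bears a sulfur substituent, C12 bears a hydrogen and C11 bears a chlorine. At the saddle point C16 of compound Q faces C12 and C17 faces C11. The twist of one ring against the other of compound Q reads 3° in the transition structure, against about 75° in the first minimum and about 60° in the second minimum. On the edge where C16 of compound Q faces C12, the closest contact at the saddle point is S14···H12 at 2.30 Å. The imidazole and its dichlorophenyl ring reach a saddle point 14.0 kcal/mol above the start for compound Q. The potential mimics ωB97M-V with def2-TZVPD. The end minus the start of compound Q is 0.8 kcal/mol, too little to call one the lower. Compound P has the higher barrier, 7.7 kcal/mol above that of compound Q.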